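At the reactant end of the path, before any bond has started to change, the molecule is `C[Si:8](C)(C)[C:3](c1ccc(Cl)cc1)=[O:9]`. Here the carbonyl carbon C3 is bonded to three neighbours: the silicon atom Si8, the oxygen atom O9 through a double bond, and a benzene ring. Si8 carries three methyl groups and has C3 as its fourth partner. O9 is a terminal oxygen with C3 as its sole neighbour. The benzene ring has six carbon atoms, and a chlorine atom stands para to the ring carbon that carries the carbonyl group. The other end of the path is `C[Si:8](C)(C)[O:9][C:3]c1ccc(Cl)cc1`. As drawn, from left to right, this step is a 1,2-shift of silicon from carbon to oxygen in an acylsilane.

Reading the two structures against each other gives the bond changes. The new bond is Si8-O9, which forms. Si8-C3 breaks. C3-O9 drops to a single bond. One bond therefore forms and one breaks, while another changes its order, and all three lie among the same three atoms: Si8, C3 and O9. The three methyl groups stay on silicon, and silicon has four bonds at both ends of the path: three to methyl carbons and one to the atom that holds it. The benzene ring stays on C3, and the chlorine atom stays on the ring. Counting the bonds among the three reacting atoms as drawn, with the double bond taken twice, gives three in the reactant and two in the product. Neither structure carries a formal charge. In the product C3 has two neighbours, O9 and the ring carbon, bears no hydrogen, and is drawn as a carbene carbon. O9 now stands between two atoms, C3 and Si8, joined to each by a single bond.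

At B3LYP-D3(BJ)/def2-SVP in the gas phase: electronic energies, counted from the minimum at the reactant end of the path; a bond's progress is the share made of its change in Wiberg bond order between the path's two ends. The barrier comes to 35.2 kcal/mol, the reaction energy to +27.9 kcal/mol. The saddle point has Si8-O9 at 1.88 Å (bond order 0.41) and Si8-C3 at 2.04 Å (bond order 0.48). 51%: so far, on the mean, the two forming and breaking bonds have come at the saddle point; over 50 steps of the class, computed alike, the median is 56%, and the middle eight tenths run from 50% to 62%: this step lies at the lower edge of that span, within a point of its end. Cut in two at their median reaction energy, +32.5 kcal/mol, these steps part so: the less uphill half has its saddle points at a median of 51%, the other half at 58%: in this class the bonds have come less far at the saddle points of the less uphill steps; this step is of the less uphill half. From class to class: of the 154 classes computed alike, the third whose median reaction energies are the most downhill (-108.0 kcal/mol to -35.0 kcal/mol) has its classes' saddle points at a median of 26%, the middle third 39%, the third at the uphill end (-10.0 kcal/mol to +38.3 kcal/mol) 51%; this step's class, at +32.5 kcal/mol, is of the last third; for related steps textbooks know this direction, the more downhill the earlier the saddle point, as the Hammond postulate. Within 6 points of the median of this step's class: there lie eight of ten or more of its steps, and so much a next step of the class has to allow for; less far the less uphill that next step is.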